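Which bonds have to be made, and which have to change, in `COC/[CH:6]=[CH:4]/COC/[CH:2]=[CH:3]/[CH:1]=[CH2:9]>>COC[C@H:6]1[CH2:9][CH:1]=[CH:3][C@H:2]2COC[C@@H:4]21`?

Two bonds have to be made, C9-C6 and C2-C4, and four others change their order: C6-C4, C9-C1, C3-C2 and C1-C3. The step drawn here, read from left to right, is an intramolecular Diels-Alder reaction.

Let us read the molecule on the left from end to end. It is an open chain with three carbon-carbon double bonds. At one end stands a methylene carbon, C9, doubly bonded to C1. C1 is singly bonded to C3, and C3 is doubly bonded to C2. These four carbons are the diene, with C9 and C2 as its two ends. C2 bears one hydrogen and a methylene group that leads to an ether oxygen. From that oxygen a second methylene group leads on to C4. C4 is doubly bonded to C6, and this pair is the dienophile. C4 bears one hydrogen, and C6 bears one hydrogen and a methoxymethyl group. A tether of three atoms, carbon, oxygen and carbon, thus links C2 to C4, the two atoms joined by one of the new bonds.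

C6-C4 drops to a single bond. C9-C1 drops to a single bond, and so does C3-C2. C1-C3 rises to a double bond.

The product has two new rings that share C2-C4. One is a six-membered carbon ring of C6, C9, C1, C3, C2 and C4. The other is a five-membered ring that holds the oxygen. C9 is a ring methylene, C1 and C3 carry the ring's double bond, and C6 keeps its methoxymethyl group.

Gas phase, electronic energies, barriers from the reactant at its lowest located minimum; the geometries come from B3LYP-D3(BJ)/def2-SVP. The barrier of this step: 22.2 kcal/mol at B3LYP-D3(BJ)/def2-SVP; 26.5 kcal/mol at ωB97M-V/def2-TZVP; the move, +4.3 kcal/mol. Its class, 329 steps computed alike, has a median of +5.0 kcal/mol for that change, with eight of ten from +4.1 kcal/mol to +6.1 kcal/mol: this step lies inside that span. A next step of this class computed alike: its barrier at B3LYP-D3(BJ)/def2-SVP plus the class's median, give or take 1.1 kcal/mol, is what to expect at ωB97M-V/def2-TZVP: it held in eight of ten or more of these steps. For this step too the sum came within the allowance: 27.2 kcal/mol, 0.7 kcal/mol from its barrier at ωB97M-V/def2-TZVP.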